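`O=[N+]([O-])c1cccc(-c2ccc(-[c:7]3[o:5][c:8](=O)[s:6][n:2]3)cc2)c1`

On C7 of the reactant sits a para-disubstituted benzene ring, and that ring carries a second benzene ring with a nitro group meta to the link between the two; the neighbours of C7 in the heterocycle are O5 and N2, and C8 bears a carbonyl oxygen: `O=[N+]([O-])c1cccc(-c2ccc(-[c:7]3[o:5][c:8](=O)[s:6][n:2]3)cc2)c1>>O=[C:8]=[O:5].O=[N+]([O-])c1cccc(-c2ccc([C:7]#[N+:2][S-:6])cc2)c1`. As drawn, from left to right, this step is a loss of carbon dioxide from a 1,3,4-oxathiazol-2-one to a nitrile sulfide.

The heterocycle of the reactant is a five-membered ring. Going round it, C7 is joined to O5, O5 to C8, C8 to S6, S6 to N2, and N2 back to C7. No atom of this ring carries hydrogen. C8 is the carbonyl carbon, flanked by O5 and S6, and the drawing places a double bond between C7 and N2 inside the ring. The nitro group stands on the outer benzene ring, and neither its bonds nor those of the two benzene rings change in the reaction as drawn. The link between C7 and its benzene ring also stays in place.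

Two bonds of the heterocycle break in this step: C7-O5 and S6-C8. They flank the unit of O5 and C8, and that unit leaves as one molecule. C8-O5 rises to a double bond, and with the carbonyl oxygen on C8 this molecule is carbon dioxide. The three remaining ring atoms stay joined as an open chain in the second product. There C7-N2 is drawn as a triple bond, N2 bears a formal positive charge, S6 is terminal with a formal negative charge, and C7 carries the biaryl group.

Gas phase, electronic energies, barriers from the reactant at its lowest located minimum; the geometries come from B3LYP-D3(BJ)/def2-SVP. At B3LYP/def2-SVP this step's barrier is 34.4 kcal/mol, at B3LYP-D3(BJ)/def2-SVP 34.2 kcal/mol: a move by -0.2 kcal/mol. That move has a median of -0.2 kcal/mol in its class (97 steps computed alike) and runs from -0.4 kcal/mol to -0.1 kcal/mol in eight of ten: this step lies inside that span. A small median move, -0.2 kcal/mol: on a next step of this class computed alike allow for 0.2 kcal/mol around the barrier at B3LYP/def2-SVP with the median added: so near the sum came to the barrier at B3LYP-D3(BJ)/def2-SVP in eight of ten or more of these steps. On this step itself 34.4 kcal/mol with the median added gives 34.2 kcal/mol, 0.0 kcal/mol from the 34.2 kcal/mol at B3LYP-D3(BJ)/def2-SVP: within that allowance. With the geometries unchanged, a better level, ωB97M-V/def2-TZVP, gives this step a barrier of 42.1 kcal/mol.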